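The question is what the step `[H]/N=[C:6](/C)[NH:1][CH2:9][O:2]C>>[NH:1]=[CH2:9].[H]/N=[C:6](/C)[O:2]C` does, how high its barrier stands and what its transition state looks like.

The forecaster pictured a single four-centre fragmentation in which O2 would pass from C9 to C6 while N1-C6 would break. The structures give the frame for that picture. In the reactant `[H]/N=[C:6](/C)[NH:1][CH2:9][O:2]C`, C6 bears a methyl group and an imino nitrogen and is joined to N1. N1 is joined to the methylene carbon C9, and C9 holds O2, which carries a methyl group of its own. On the product side stand `[CH2:9]=[NH:1]`, built from N1 and C9, and `[H]/N=[C:6](/C)[O:2]C`, in which O2 sits on C6. C6-O2 forms, while N1-C6 and C9-O2 break, and C9-N1 gains double-bond character. The reacting atoms N1, C6, O2 and C9 form a ring of four atoms at the transition state.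

The forecaster judged such a tight four-membered arrangement to be unfavourable for a purely covalent path. It expected the imino nitrogen beside C6 to help the departing fragment carry negative charge as N1-C6 stretched. The methoxymethyl unit on N1 should hold the positive charge. A transition state with that charge separation should lie below a bare four-centre shift, but the forecaster reasoned that the separation would stay costly. The forecaster inferred its figure for the barrier from that balance. The forecaster reasoned that both fragmenting bonds would have to be far along before the new carbon-oxygen bond was worth anything. It assumed that the overall change would be roughly thermoneutral. The forecaster concluded that the transition state would be central, and it expected C9-O2 and C6-O2 to be nearly equal in length and both strongly stretched.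

For the energies, energies are given in electronic energy at M06-2X/def2-TZVP//B3LYP-D3(BJ)/def2-SVP in the gas phase, unless something else is named, and a barrier is counted from the minimum at the reactant end of the path. The step as a whole comes with a reaction energy of 18.9 kcal/mol in electronic energy between the minima at the two ends of the path at M06-2X/def2-TZVP//B3LYP-D3(BJ)/def2-SVP in the gas phase. At this level and between these minima, the step is more uphill than the roughly thermoneutral change that the forecaster assumed. The climb itself comes out as a barrier in electronic energy above the minimum at the reactant end of the path at M06-2X/def2-TZVP//B3LYP-D3(BJ)/def2-SVP in the gas phase that comes to 77.1 kcal/mol. The blind forecast of 38.0 kcal/mol for the barrier in electronic energy above the minimum at the reactant end of the path at M06-2X/def2-TZVP//B3LYP-D3(BJ)/def2-SVP in the gas phase lies 39.1 kcal/mol under the calculated value.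

Turning to the geometry, the two bonds that break begin with N1-C6 at 1.39 Å at the reactant end of the path and C9-O2 at 1.41 Å. The new bond ends with C6-O2 at 1.36 Å at the product end of the path. The saddle point then shows C6-O2 at 1.76 Å at the transition state. The forecast of 1.95 Å for C6-O2 is 0.19 Å longer than the calculated value. For the bond that leaves C9, the optimised structure has C9-O2 at 1.86 Å. The forecast of 1.95 Å for C9-O2 is 0.09 Å longer than the calculated value and counts as a hit. The bond that breaks at N1 stands with N1-C6 at 1.88 Å.

For the state of the bonds at the saddle point, bond orders are Wiberg bond orders in the IAO basis and charges are IAO charges, at B3LYP-D3(BJ)/def2-SVP. The three bonds that form or break appear as C6-O2 with a bond order of 0.52 at the transition state, N1-C6 with a bond order of 0.46 and C9-O2 with a bond order of 0.42. The fourth changing bond has C9-N1 with a bond order of 1.48. Along the path the bonds change in one stage. Along the path N1-C6 and C9-O2 change together. The three forming and breaking bonds have made 55% of their change in bond order on average at the transition state, with a synchronicity of 0.95 at the transition state. The blind forecast that the transition state would be central holds: the saddle point is central.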